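We begin with what holds still: the fused heterocycle with its fluorine, the ether chain ending in a benzoic acid, and the ethyl-bearing aryl ring all keep every bond they have on both sides of the step. `c12c(c(F)ccc2[n:1][c:3]([C:5](=[O:7])[NH:2][c:4]2cc(cc[cH:6]2)CC)[nH]c1=O)OCCc1ccc(cc1)C(=O)O` The moving part is C5-N2, the bond joining the carbonyl carbon to the nitrogen that carries H2 and the aryl carbon C4. What happens here is a rotation around the bond from carbon to nitrogen of an N-aryl amide. On the board, we follow O7, H2 and C4 around that bond. Behind both energies and geometries stands OrbMol v2 (a neural network potential).

The forecaster saw the drawing, the kind of step and a note on the starting form, and no number. The forecaster took the start for a deep minimum, with C4 on the oxygen side, H2 reaching weakly toward N1, and the hydrogen on the ring nitrogen reaching O7, all holding the acyl heteroaryl unit coplanar. Turning about C5-N2, the forecaster reasoned, would break the overlap between the nitrogen lone pair and the carbonyl; the leak of that lone pair into the aryl ring made the cost lower, while the electron-poor heterocycle and the lost contact from H2 to N1 made it higher. The forecaster judged that these effects nearly offset. At the end, the forecaster placed H2 beside O7 and pushed the aryl ring toward the heterocycle, where it had to twist out of plane, giving up conjugation and adding steric strain, though the contact between the hydrogen on the ring nitrogen and O7 might survive. The usual preference for the starting form, plus the lost contact to N1, put the end above the start. At the saddle point, the forecaster saw C5-N2 give up its partial double-bond character as the nitrogen pyramidalized, which stretched the bond.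

Now we write down what the calculation finds. In the first minimum C4 stands on the side of O7, and in the second minimum H2 does. Gas-phase electronic energy is meant, measured from the starting form. The calculation puts a climb of 19.1 kcal/mol to the saddle point on the board. A single starting conformer underlies the barrier. On the barrier the forecaster said 17.0 kcal/mol, which is 2.1 kcal/mol too low. Counted from the start, the final form is 6.2 kcal/mol higher. The guess for the end minus the start, 6.0 kcal/mol, lay 0.2 kcal/mol too low. That leaves 12.9 kcal/mol for the reverse step.

We turn to the geometry. C5-N2 is 1.34 Å in the first minimum, 1.42 Å at the saddle and 1.35 Å in the second minimum. For the axis at the transition state the guess was 1.43 Å, 0.01 Å too long. In the first minimum the sum of the three bond angles at N2 is 359°, at the transition state about 340°, in the second minimum 358°. In the first minimum C5-O7 is 1.22 Å, at the transition state 1.20 Å, in the second minimum 1.22 Å. C5-C3 is 1.52 Å at all three points. We walk the torsions next. The torsion O7-C5-N2-H2 reads 116° at the saddle point, against about 175° in the first minimum and about 5° in the second minimum. At the saddle point the dihedral angle O7-C5-N2-C4 comes to -115°; it is about 5° in the first minimum and about 170° in the second minimum. At the transition state both groups on N2 lean away from O7, one on each face of the carbonyl plane. We then follow the contact the forecaster cared about. H2···N1 moves from 2.2 Å in the first minimum to 2.8 Å at the transition state and to 3.9 Å in the second minimum. The aryl ring gets its own line on the board. The departure from flat about C4-N2 reads about 35° in the transition state, against about 15° in the first minimum and about 80° in the second minimum. The group joined through C4-N2 turns as well. Just one of the two ways over the top was followed. We finish with a note on where these energies come from. OrbMol v2 imitates ωB97M-V in def2-TZVPD.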